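The forecaster thought of a cycloreversion at first glance: one concerted but strongly asynchronous event should open this four-membered lactone. Let us get the drawing on the board and take it slowly, as we have all afternoon. We write the reactant as `CCC[C@H]1COC1=O`, a ring of four atoms. With the labels in place it reads `CCC[C@H:3]1[CH2:8][O:4][C:7]1=O`. We walk around the ring from the carbon that carries the propyl group. That carbon is C3; it is joined to the methylene carbon C8, C8 is joined to the ring oxygen O4, O4 is joined to the carbonyl carbon C7, and C7 closes back onto C3. Two bonds break here, C3-C7 and C8-O4. C3-C8 rises to a double bond, and O4-C7 rises to a double bond. On the right of the arrow we draw `C=CCCC` and `O=C=O`.

What can one say from the drawing alone? The forecaster argued that a symmetric, fully synchronous passage would carry a large penalty in a thermal retro-cycloaddition of a four-membered ring. It reasoned that the route should be asynchronous and partly zwitterionic. It judged C8-O4 to be the weaker of the two ring bonds. The forecaster pictured positive character building on C8 as that bond lengthens, while the carboxylate-like fragment should hold the negative character.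

Now look again at where the substituent stands. The propyl group is on C3, next to the carbonyl, and C8 carries only hydrogens. The forecaster reasoned that the propyl group would offer little stabilization to an electron-poor C8. It concluded that the barrier should get no real help from alkyl donation. For the transition state, the forecaster expected the carbon-oxygen bond to be clearly more broken than the carbon-carbon bond. It reasoned that both bonds would be stretched, that neither would be severed and that the new pi bond would be only partly formed. It concluded that the transition state should be central along the path.

So we put the pen down and turn to the calculation. What follows is electronic energy at PBE0-D3(BJ)/def2-SVP on geometries from B3LYP-D3(BJ)/def2-SVP in the gas phase wherever nothing else is named, with each barrier counted from the reactant at its lowest located minimum. We begin with the two ends of the step, the ring on one side and the two small molecules on the other. For that overall change the calculation has a -2.9 kcal/mol reaction energy in electronic energy between the separate, relaxed molecules of the two sides at PBE0-D3(BJ)/def2-SVP//B3LYP-D3(BJ)/def2-SVP in the gas phase.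

How high is the pass between those ends? The computed saddle point stands at a barrier of 45.5 kcal/mol in electronic energy above the reactant at its lowest located minimum at PBE0-D3(BJ)/def2-SVP//B3LYP-D3(BJ)/def2-SVP in the gas phase. The blind forecast of 43.0 kcal/mol for the barrier in electronic energy above the reactant at its lowest located minimum at PBE0-D3(BJ)/def2-SVP//B3LYP-D3(BJ)/def2-SVP in the gas phase lies 2.5 kcal/mol under the calculated value. As for the path itself, the path has a single stage.

Next come the two ring bonds that break, one at a time, and we start with the carbon-carbon bond. The optimised structures have C3-C7 measuring 1.53 Å at the reactant end of the path and C3-C7 measuring 1.82 Å at the transition state. The forecast of 1.85 Å for C3-C7 is 0.03 Å longer than the calculated value and counts as a hit.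

We move across the ring to the carbon-oxygen bond. Here the path runs from C8-O4 measuring 1.46 Å at the reactant end of the path to C8-O4 measuring 2.09 Å at the transition state. The forecast of 2.10 Å for C8-O4 is 0.01 Å longer than the calculated value and counts as a hit.

Lengths are one ruler, and we want a second one for how far each bond has come. By bond order is meant the Wiberg bond order in the IAO basis, by charge the IAO charge, at B3LYP-D3(BJ)/def2-SVP. The remaining pair on our list carries a bond order of 1.30 for C3-C8 at the transition state and a bond order of 1.48 for O4-C7. For the pair that breaks, the bond order of C3-C7 at the transition state, 0.51, is larger than that of C8-O4, 0.25. We can write this as progress along each bond. C3-C7 has covered 45% of the way to its product bond order at the transition state, and C8-O4 has covered 73% of the way to its product bond order. At the transition state, C8-O4 is further along than C3-C7. On average the two breaking bonds stand at 59% of their change in bond order at the transition state. That leaves the look of the saddle point as a whole. The blind forecast that the transition state would be central holds: this is a central transition state. This step's reaction energy is better taken from ωB97M-V/def2-TZVP, which on the same geometries gives -9.5 kcal/mol.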